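Let us read the groups off the board: `C1CC1[C:2]#[CH:5].C[BH:7]C>>C[B:7](C)[C:2](C1CC1)=[CH2:5]`. C2 carries a cyclopropyl group and is triple-bonded to C5, the terminal carbon. B7 carries two methyl groups and H7. On the right-hand side, B7 sits on C2, the former H7 sits on C5, and a double bond joins C2 and C5. So two bonds form, C2-B7 and C5-H7, and one breaks, B7-H7.

As drawn, from left to right, this step is a hydroboration of an alkyne by a free monomeric borane, boron and hydrogen adding to one side over four centres.

What should happen, reasoning from these structures alone? The forecaster reasoned that the empty orbital on boron would engage the triple bond first. It expected C2-B7 to change before B7-H7 along the path. The forecaster pictured one cyclic transition state with no pause at any intermediate, so the path should run in one stage. The forecaster judged the addition to be strongly exothermic, and it inferred that the transition state should be early. The forecaster assumed that the triple bond would be only modestly distorted at that point, and that the cyclopropyl group would ease the barrier a little. The forecaster guessed a figure for the barrier from these points.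

Before we walk the path, we fix our terms: energies are given in electronic energy at B3LYP-D3(BJ)/def2-SVP in the gas phase, unless something else is named, and a barrier is counted from the complex of the two partners. In the same way, charges are IAO charges and bond orders are Wiberg bond orders in the IAO basis.

We put a finger on B7 and on its two bonds, C2-B7 and B7-H7. 25% into the stretch of the path in which the bonds change, the electronic energy at B3LYP-D3(BJ)/def2-SVP in the gas phase stands at 4.9 kcal/mol above the complex of the two partners; C2-B7 is 2.02 Å long (bond order 0.33), C5-H7 is 2.13 Å long (0.04), B7-H7 is 1.23 Å long (0.88).

Where on the way does the transition state lie? The transition state lies at 43% of the stretch of the path in which the bonds change. The blind forecast that the transition state would be early holds: the three forming and breaking bonds have made 28% of their change in bond order at the transition state, on average: by that measure (under 40% early, over 60% late) it is early; where it lies on the way, in per cent of the stretch, is another measure.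

How high is the saddle point? The calculation gives a 6.6 kcal/mol barrier in electronic energy above the complex of the two partners at ωB97M-V/def2-TZVP//B3LYP-D3(BJ)/def2-SVP in the gas phase. Beside it stands a 5.9 kcal/mol barrier in electronic energy above the complex of the two partners at B3LYP-D3(BJ)/def2-SVP in the gas phase. The blind forecast of 10.0 kcal/mol for the barrier in electronic energy above the complex of the two partners at B3LYP-D3(BJ)/def2-SVP in the gas phase lies 4.1 kcal/mol over the calculated value.

Do C2-B7 and C5-H7 change together or one after the other? Along the path C5-H7 lags behind C2-B7. Now the boron centre. The blind forecast that C2-B7 would change before B7-H7 along the path has the numbers leaning in its favour: they put C2-B7 ahead, though not by enough on every measure for a firm call. On the shape of the whole path, the forecast that the path would run in one stage holds: the path runs in one stage.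

Now the eye goes to H7, with its neighbours B7 and C5. 75% into the stretch of the path in which the bonds change, the electronic energy at B3LYP-D3(BJ)/def2-SVP in the gas phase stands at 10.8 kcal/mol below the complex of the two partners; C2-B7 is 1.56 Å long (bond order 0.87), C5-H7 is 1.15 Å long (0.76), B7-H7 is 1.67 Å long (0.17). The point at 75% of that stretch is not the path's end: its energy stands 34.9 kcal/mol above the minimum at the product end of the path. The step has a -45.7 kcal/mol reaction energy in electronic energy between the minima at the two ends of the path at B3LYP-D3(BJ)/def2-SVP in the gas phase.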